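`CC(=O)/[CH:8]=[N+:3](/C)[O-:9].C[C:2]#[C:6]Br`

The ring in which the bonds change has five members: C8, N3 and O9 from one partner, C2 and C6 from the other. The three-atom partner is `CC(=O)/[CH:8]=[N+:3](/C)[O-:9]`. In it C8 carries a hydrogen and an acetyl group, N3 carries a methyl group and a formal positive charge, and O9 carries the formal negative charge. The two-atom partner is `C[C:2]#[C:6]Br`, an alkyne with a methyl group on C2 and bromine on C6. The product is `CC(=O)[C@H:8]1[N:3](C)[O:9][C:6](Br)=[C:2]1C`, a five-membered heterocycle that keeps the acetyl group on C8, the methyl group on C2 and the bromine on C6.

Reading the drawn structures side by side fixes what has to happen. C8-C2 forms and O9-C6 forms, and these two new bonds close the ring. C8-N3 drops to a single bond. The triple bond of the alkyne is drawn as a double bond in the product. The formal charges on N3 and O9 are gone in the product. The whole change is written as `CC(=O)/[CH:8]=[N+:3](/C)[O-:9].C[C:2]#[C:6]Br>>CC(=O)[C@H:8]1[N:3](C)[O:9][C:6](Br)=[C:2]1C`.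

The drawing leaves several matters open. How high does the energy stand along the way, and where on the path does the top lie? Does one of the two new bonds close while the other waits, or do they go as a pair? Is there any resting place between the two ends?

Two conventions are needed for what comes next. For the energies, barriers are counted from the complex of the two partners; unless something else is named they are given in electronic energy, in the gas phase, at B3LYP-D3(BJ)/def2-SVP. For the bonds, by bond order is meant the Wiberg bond order in the IAO basis.

The path is taken from the reactant end. The quantities to watch are the two gaps across which the ring must close, from C8 to C2 and from O9 to C6, and the energy that goes with them. On the reactant side of the top, at 24% of the stretch of the path in which the bonds change the electronic energy at B3LYP-D3(BJ)/def2-SVP in the gas phase is 14.1 kcal/mol above the complex of the two partners, with C8-C2 at 2.48 Å (bond order 0.13), O9-C6 at 2.26 Å (0.16).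

Where, then, is the top? In the calculation, the transition state comes at 41% of the stretch of the path in which the bonds change. The climb to that structure is a barrier in electronic energy above the complex of the two partners at B3LYP-D3(BJ)/def2-SVP in the gas phase that comes to 16.7 kcal/mol. With the same geometries, the second treatment of the energy yields a barrier in electronic energy above the complex of the two partners at ωB97M-V/def2-TZVP//B3LYP-D3(BJ)/def2-SVP in the gas phase that comes to 18.6 kcal/mol. As to how the two gaps compare there, at the transition state, O9-C6 and C8-C2 are about equally far along.

Beyond the top the same two contacts remain the thing to look at, now on the product side. There, at 77% of the stretch of the path in which the bonds change the electronic energy at B3LYP-D3(BJ)/def2-SVP in the gas phase is 4.5 kcal/mol below the complex of the two partners, with C8-C2 at 1.84 Å (bond order 0.74), O9-C6 at 1.67 Å (0.78).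

The question of a resting place has a plain computed answer: the path runs in one stage. On the sequence of the two ring-closing bonds, along the path C8-C2 and O9-C6 change together.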